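`C=CC[N+:4](=[CH2:9])[O-:2].CC(=O)N[CH:1]=[CH2:8]`

Two bonds have to be made here: C9-C1 forms and O2-C8 forms. The partners are `C=CC[N+:4](=[CH2:9])[O-:2]` and `CC(=O)N[CH:1]=[CH2:8]`, and what comes out is `C=CC[N:4]1[CH2:9][C@H:1](NC(C)=O)[CH2:8][O:2]1`. In the first molecule N4 carries a formal positive charge and O2 a formal negative one, with the methylene carbon C9 doubly bonded to N4. In the second molecule C1 bears the acetamide nitrogen and C8 is the free methylene end of the alkene.

Reading the drawings through, C9-N4 drops to a single bond and C1-C8 drops to a single bond, and both formal charges are gone in the product. The allyl group on N4 and the acetamide group on C1 are carried along unchanged. The product holds a ring of five atoms, made up of one nitrogen, one oxygen and three carbons, with the acetamide nitrogen on the carbon between the two ring methylenes. At the saddle point the reacting atoms form a ring of five atoms, and its shape is exo.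

The saddle point and the minima on both sides of it were optimised at B3LYP-D3(BJ)/def2-SVP in the gas phase. All other levels are single points on those structures. How high is the barrier at the level of the geometries? What does each of the other levels give for the same step? By how much does each differ from the starting value?

A word on bookkeeping: barriers are counted from the separated molecules; unless something else is named they are given in electronic energy, in the gas phase, at B3LYP-D3(BJ)/def2-SVP. At the geometries' own level the step has a barrier of 10.3 kcal/mol in electronic energy above the separated molecules at B3LYP-D3(BJ)/def2-SVP in the gas phase.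

Now the other levels, one name after another. The first single point yields a barrier of 15.1 kcal/mol in electronic energy above the separated molecules at M06-2X/def2-TZVP//B3LYP-D3(BJ)/def2-SVP in the gas phase. Next comes a barrier of 8.8 kcal/mol in electronic energy above the separated molecules at PBE0-D3(BJ)/def2-SVP//B3LYP-D3(BJ)/def2-SVP in the gas phase. With the other basis set under the same name, the result is a barrier of 12.2 kcal/mol in electronic energy above the separated molecules at PBE0-D3(BJ)/def2-TZVP//B3LYP-D3(BJ)/def2-SVP in the gas phase. Then there is a barrier of 14.5 kcal/mol in electronic energy above the separated molecules at ωB97X-D/6-311+G(d,p)//B3LYP-D3(BJ)/def2-SVP in the gas phase. The remaining single point has a barrier of 12.3 kcal/mol in electronic energy above the separated molecules at ωB97X-D/def2-SVP//B3LYP-D3(BJ)/def2-SVP in the gas phase.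

The energy of the whole step is a separate matter. At the geometries' own level the calculation finds a -26.5 kcal/mol reaction energy in electronic energy between the separate, relaxed molecules of the two sides at B3LYP-D3(BJ)/def2-SVP in the gas phase. The first of the single points comes out with a -29.5 kcal/mol reaction energy in electronic energy between the separate, relaxed molecules of the two sides at M06-2X/def2-TZVP//B3LYP-D3(BJ)/def2-SVP in the gas phase.

What remains is the distance of each barrier from the starting value, in the same order of levels. Set against B3LYP-D3(BJ)/def2-SVP, M06-2X/def2-TZVP//B3LYP-D3(BJ)/def2-SVP raises the barrier, counted from the separated molecules, by 4.8 kcal/mol, both in electronic energy in the gas phase. Set against B3LYP-D3(BJ)/def2-SVP, PBE0-D3(BJ)/def2-SVP//B3LYP-D3(BJ)/def2-SVP lowers the barrier, counted from the separated molecules, by 1.5 kcal/mol, both in electronic energy in the gas phase. Set against B3LYP-D3(BJ)/def2-SVP, PBE0-D3(BJ)/def2-TZVP//B3LYP-D3(BJ)/def2-SVP raises the barrier, counted from the separated molecules, by 1.9 kcal/mol, both in electronic energy in the gas phase. Set against B3LYP-D3(BJ)/def2-SVP, ωB97X-D/6-311+G(d,p)//B3LYP-D3(BJ)/def2-SVP raises the barrier, counted from the separated molecules, by 4.2 kcal/mol, both in electronic energy in the gas phase. Set against B3LYP-D3(BJ)/def2-SVP, ωB97X-D/def2-SVP//B3LYP-D3(BJ)/def2-SVP raises the barrier, counted from the separated molecules, by 2.0 kcal/mol, both in electronic energy in the gas phase.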